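The frontier orbitals of the two reactants open the analysis of the step `CO/[CH:3]=[CH:8]/[CH:7]=[CH2:9].C[C:6](c1ccco1)=[S:2]>>CO[C@@H:3]1[CH:8]=[CH:7][CH2:9][S:2][C@:6]1(C)c1ccco1`. As drawn, from left to right, this step is a hetero-Diels-Alder reaction of a diene with a thiocarbonyl compound. Partner A is `[CH2:9]=[CH:7]/[CH:8]=[CH:3]/OC`, which bears C3, C7, C8 and C9, and partner B is `C[C:6](=[S:2])c1ccco1`, which bears S2 and C6. Which partner gives electrons to the other? The calculation places the HOMO of partner A at -5.8 eV at B3LYP-D3(BJ)/def2-SVP and the LUMO of partner B at -2.4 eV at B3LYP-D3(BJ)/def2-SVP. The gap from the HOMO of partner B to the LUMO of partner A at B3LYP-D3(BJ)/def2-SVP, 5.3 eV, is larger than the gap from the HOMO of partner A to the LUMO of partner B at B3LYP-D3(BJ)/def2-SVP, 3.3 eV.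

Now the drawn structures. C3 carries the methoxy group and stands at one end of the four-carbon chain, with the methylene end C9 at the other. C6 carries a methyl group and the furan ring, and it is double-bonded to S2. Two bonds form, C3-C6 and C9-S2, and a ring of six atoms closes. C6-S2 drops to a single bond, C3-C8 and C7-C9 drop to single bonds, and C8-C7 gains double-bond character. Does all of this happen in a single passage, or does the path stop at an intermediate? The path runs in one stage. At the transition state the reacting atoms form a ring of six atoms, and its shape is endo.

The bond orders are of Wiberg's kind, in the IAO basis and the charges are IAO charges, at B3LYP-D3(BJ)/def2-SVP. How far has each new bond come at the saddle point? The optimised structure has C3-C6 at 2.50 Å and C9-S2 at 2.16 Å at the transition state. The bond order of C3-C6 at the transition state, 0.23, is smaller than that of C9-S2, 0.58. C3-C6 has covered 25% of the way to its product bond order at the transition state, and C9-S2 has covered 58% of the way to its product bond order. Along the path C3-C6 lags behind C9-S2, and the saddle point is central. How much charge has moved between the reactants by this point? Partner A has given up 0.15 e of charge at the transition state, and partner B has taken up 0.15 e of charge at the transition state.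

What does it cost to bend each partner into this shape? For the energies, energies are given in electronic energy at ωB97X-D/def2-TZVP//B3LYP-D3(BJ)/def2-SVP in the gas phase and a barrier is counted from the separated molecules, unless something else is named. In the breakdown of the climb, the 19.5 kcal/mol of electronic energy to distort partner A, the 5.5 kcal/mol of electronic energy to distort partner B and the electronic interaction energy of -19.2 kcal/mol between them add up to the barrier of 5.8 kcal/mol in electronic energy above the separated molecules at B3LYP-D3(BJ)/def2-SVP in the gas phase. How high is the barrier at the reference level? The calculation gives a barrier that comes to 13.3 kcal/mol above the separated molecules, in electronic energy at ωB97X-D/def2-TZVP//B3LYP-D3(BJ)/def2-SVP in the gas phase. Where does the step end? The path closes with a -26.2 kcal/mol reaction energy between the separate, relaxed molecules of the two sides, in electronic energy at ωB97X-D/def2-TZVP//B3LYP-D3(BJ)/def2-SVP in the gas phase.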